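Question: in the reaction `C1CC1[N+:2](=[CH2:1])[O-:9].O=C1OC[CH:4]=[CH:7]1>>O=C1OC[C@H:4]2[CH2:1][N:2](C3CC3)[O:9][C@@H:7]12`, what changes at the reacting atoms, and how high is the barrier of this step in each setting calculated?

The ring of atoms in which the bonds change holds five at the saddle point: C1, N2 and O9 of the nitrone and C4 and C7 of the unsaturated lactone, and the transition state is exo. In the nitrone, C1 is a methylene carbon doubly bonded to N2. N2 bears a formal positive charge and a cyclopropyl group, and O9, singly bonded to N2, bears a formal negative charge. The lactone is a five-membered ring of a carbonyl carbon, a ring oxygen, a methylene carbon and the alkene carbons C4 and C7. C7 is bonded to the carbonyl carbon, and C4 is bonded to the ring methylene carbon. The product says which end meets which alkene carbon: C1 is bonded to C4, and O9 is bonded to C7. Two bonds form in the same step: C1-C4 forms and O9-C7 forms. C1-N2 drops to a single bond, and C4-C7 drops to a single bond. N2-O9 is drawn single on both sides, and in the product N2 and O9 carry no formal charge. The product is bicyclic: a five-membered ring of C1, N2, O9, C7 and C4 shares C4-C7 with the lactone ring. The cyclopropyl group stays on N2, and the carbonyl group and the ring oxygen keep their bonds as drawn. C4 and C7 each end up with one hydrogen and are stereocentres in the product.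

Each number in a solvent rests on single points at the gas-phase geometries, in electronic energy at B3LYP-D3(BJ)/def2-SVP, and is set against the gas phase; the barrier is counted from the complex of the two partners; up to 0.5 kcal/mol counts as about the same. For this addition the calculation finds a barrier of 13.3 kcal/mol in the gas phase. The conductor-like model leaves the barrier unchanged to the tenth of a kcal/mol in acetonitrile and leaves it unchanged to the tenth of a kcal/mol in toluene: both count as about the same as in the gas phase. SMD lowers the barrier by 0.4 kcal/mol in acetonitrile and leaves it unchanged to the tenth of a kcal/mol in toluene: both count as about the same as in the gas phase. Which of the two continuum models is used, the conductor-like one or SMD, moves the barrier by no more than 0.5 kcal/mol for either solvent. Charges are IAO charges. The labelled atoms are C1, N2 and O9 of the nitrone and C4 and C7 of the lactone: C1-C4 forms, O9-C7 forms, C1-N2 drops to a single bond and C4-C7 drops to a single bond. Signs aside, the labelled atoms bear 0.25 e less charge at the transition state than at the reactant end of the path. In every 100 steps computed alike whose labelled atoms bear over 0.10 e less charge, signs aside, at the transition state, acetonitrile in the conductor-like model lowers the barrier in 31, raises it in 33 and leaves it about the same in 36: this step belongs to the 36 with about the same barrier; in SMD acetonitrile leaves this step's barrier about the same.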